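A: Start with the drawing, `C[C:4](=[C:3](\N)[OH:7])/[CH:2]=[CH:8]/C`. C3 carries an amino group and the hydroxyl oxygen O7, which holds H7. C4 bears a methyl group and is joined to C2. C2 is joined to C8, and C8 ends in a methyl group.

B: And the product, `C/[C:4]([C:3](N)=[O:7])=[CH:2]/[CH2:8]C`?

A: The former H7 sits on C8 there. So C8-H7 forms and O7-H7 breaks. C3-O7 rises to a double bond and C3-C4 drops to a single bond. C4-C2 rises to a double bond and C8-C2 drops to a single bond.

B: Count the atoms that take part.

A: O7, C3, C4, C2, C8 and H7. The reacting atoms make a ring of six in the transition state.

B: What would someone say who had the structures alone?

A: The forecaster reasoned that turning the hydroxyl compound into the amide should release plenty of energy. It reasoned that the amino group on C3 would ease the loosening of the oxygen-hydrogen bond. It expected the barrier to stay under that of an all-carbon hydrogen shift. Even so, the forecaster guessed a barrier of considerable height.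

B: And the place of the transition state?

A: The forecaster argued that a strongly energy-releasing step should have an early transition state. It pictured the oxygen-hydrogen bond as still close to its starting length there.

B: The sequence of the two bonds to hydrogen?

A: The forecaster thought that C8 would have to come toward H7 from a distance. It therefore expected the forming bond to change before the breaking one. The forecaster pictured a single motion over one saddle, so that the path would run in one stage.

B: Then walk the path. State the conventions.

A: For the energies, unless something else is named, an energy here is an electronic energy at B3LYP-D3(BJ)/def2-SVP in the gas phase, and a barrier is counted from the minimum at the reactant end of the path. For the bonds, by bond order is meant the Wiberg bond order in the IAO basis, by charge the IAO charge.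

B: Where do H7 and its two partners stand near the reactant end?

A: 3% into the stretch of the path in which the bonds change, the electronic energy at B3LYP-D3(BJ)/def2-SVP in the gas phase stands at 3.6 kcal/mol above the minimum at the reactant end of the path; C8-H7 is 1.91 Å long (bond order 0.07), O7-H7 is 0.99 Å long (0.76).

B: Now the top. How high is it?

A: The calculation gives a barrier of 12.3 kcal/mol in electronic energy above the minimum at the reactant end of the path at B3LYP-D3(BJ)/def2-SVP in the gas phase. With the second functional on the same geometry it gives a barrier of 15.7 kcal/mol in electronic energy above the minimum at the reactant end of the path at ωB97M-V/def2-TZVP//B3LYP-D3(BJ)/def2-SVP in the gas phase.

B: Set that against the estimate.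

A: On the height: the blind forecast of 28.0 kcal/mol for the barrier in electronic energy above the minimum at the reactant end of the path at B3LYP-D3(BJ)/def2-SVP in the gas phase came out 15.7 kcal/mol too high.

B: Where along the bond changes does the saddle lie?

A: The transition state comes at 59% of the stretch of the path in which the bonds change. On its position: the blind forecast that the transition state would be early does not hold: judged by how far the bond changes have come, the transition state is central.

B: How do the two bonds to H7 compare at that point?

A: O7-H7 and C8-H7 are about equally far along at the transition state.

B: And their midpoints along the path?

A: O7-H7 reaches half of its change at 62% of the stretch of the path in which the bonds change, and C8-H7 reaches half of its change at 64% of that stretch. On the sequence: the blind forecast that C8-H7 would change before O7-H7 along the path stays open: the calculation does not settle it.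

B: Is there any second phase on the way?

A: On the shape of the path: the forecast that the path would run in one stage holds: along the path the bonds change in one stage.

B: Finish at the product end. Look at H7 once more, and at the energy.

A: 96% into the stretch of the path in which the bonds change, the electronic energy at B3LYP-D3(BJ)/def2-SVP in the gas phase stands at -10.3 kcal/mol above the minimum at the reactant end of the path; C8-H7 is 1.09 Å long (bond order 0.86), O7-H7 is 1.78 Å long (0.05).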